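`C[S@:1](=O)[O:9][CH2:5][C:2](c1cccnc1)=[CH2:4]>>C[S:1](=O)([CH2:4][C:2](c1cccnc1)=[CH2:5])=[O:9]`

`C[Si](C)(C)[C:2](=[CH2:4])[CH2:5][O:9][S@@:1](C)=O>>C[Si](C)(C)[C:2]([CH2:4][S:1](C)(=O)=[O:9])=[CH2:5]`

One class holds both reactions shown: taken from left to right as drawn, either one is a [2,3] rearrangement of an allyl sulfinate to an allyl sulfone.

Both reactions work on the same labelled atoms: S1, O9, C5, C2 and C4. On the left-hand side of each stands an allyl sulfinate. There S1 carries a methyl group and a doubly bonded oxygen and is tied through O9 to the methylene carbon C5, while C5 sits on C2, and C2 is double-bonded to the terminal methylene carbon C4. On the right-hand side stands an allyl sulfone, with S1 tied directly to C4. The new bond C4-S1 forms, and C5-O9 breaks. O9-S1 rises to a double bond. In the allyl part, C2-C5 rises to a double bond and C4-C2 drops to a single bond. The one change from member to member is the group on C2. In the 3-pyridyl member, C2 bears a pyridine ring. In the trimethylsilyl member, C2 bears a silicon atom with three methyl groups. On both sides the group stands on C2, an atom whose bonds to C4 and C5 change, and next to C4 and C5, the carbons where a bond forms and a bond breaks. O9 and S1 lie further off.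

Lower means further towards the negative; at 1.0 kcal/mol or less apart, two reaction energies are too close to call; neither the kind of energy nor the medium changes: each number is an electronic reaction energy in the gas phase; one definition serves both members: right-hand side less left-hand side, taken between the reactant and the product, each at its lowest located minimum; at neither level is a structure relaxed again: reactants and products stand as optimised at B3LYP-D3(BJ)/def2-SVP.

At M06-2X/def2-TZVP the 3-pyridyl member shows a reaction energy of -9.3 kcal/mol, the trimethylsilyl member one of -11.0 kcal/mol; the two differ by 1.7 kcal/mol, with the trimethylsilyl member the lower.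

Taken at ωB97M-V/def2-TZVP, the reaction energy is -11.6 kcal/mol in the 3-pyridyl member's case and -12.7 kcal/mol in the trimethylsilyl member's, so that the trimethylsilyl member lies 1.1 kcal/mol lower.

Subtracting the 3-pyridyl member's reaction energy from the trimethylsilyl member's gives the energy of a formal exchange: the trimethylsilyl member's reaction forwards, the 3-pyridyl member's backwards.

As the level changes, the 3-pyridyl member's reaction energy shifts by -2.3 kcal/mol, the trimethylsilyl member's by -1.7 kcal/mol; the difference reads -1.7 kcal/mol at M06-2X/def2-TZVP and -1.1 kcal/mol at ωB97M-V/def2-TZVP and so changes by 0.6 kcal/mol.

For this class the count runs over 98 pairs, which draw on 66 reactions: a pair's difference changes by a median of 0.3 kcal/mol, against 2.0 kcal/mol for a reaction energy alone, both as sizes; in eight pairs out of ten the change is 0.5 kcal/mol or less; a lower member is named at M06-2X/def2-TZVP in 63 pairs; at ωB97M-V/def2-TZVP that member stays lower in 58, gives way in none, and the call is too close in 5; this pair is one of the pairs counted for the class.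

For a pair of the class that was not counted, take the difference at ωB97M-V/def2-TZVP to be its value at M06-2X/def2-TZVP: within 0.5 kcal/mol of that value eight times out of ten; the lower member stays the lower in 58 of 63 pairs that can be ranked; one reaction energy alone shifts by 2.0 kcal/mol in the median, at least double the 0.3 kcal/mol of a difference; what is measured is the change of level, not the error of either level.

This pair: a change of 0.6 kcal/mol in the difference, outside the 0.5 kcal/mol that covers eight pairs in ten; the trimethylsilyl member stays the lower member, at M06-2X/def2-TZVP and at ωB97M-V/def2-TZVP.

How often such an estimate holds was counted on some computed cases of the class; for further cases it may hold less often.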